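`C/[N+:4]([CH2-:6])=[CH:2]/[C:8](C)=[O:5].Cl[C:7]#[CH:3]`

What does replacing the acetyl group with a 4-nitrophenyl group change in the addition of chloroacetylene to this ylide?

Both reactions keep the same alkyne, `C#CCl`, and the same ylide core, in which N4 carries a methyl group, the methylene end C6 and C2. Drawn for the acetyl member, with labels on the reacting atoms, the reaction is `C/[N+:4]([CH2-:6])=[CH:2]/[C:8](C)=[O:5].Cl[C:7]#[CH:3]>>C[N:4]1[CH2:6][CH:3]=[C:7](Cl)[C@@H:2]1[C:8](C)=[O:5]`. In both members two bonds form, C2-C7 and C6-C3, while C7-C3 drops to a double bond and C2-N4 drops to a single bond. Each product holds a five-membered ring with a chlorine on its double bond.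

What differs is one group on C2: acetyl in `[CH2-:6]/[N+:4](C)=[CH:2]\[C:8](C)=[O:5]`, 4-nitrophenyl in `[CH2-:6]/[N+:4](C)=[CH:2]\c1ccc([N+](=O)[O-])cc1`. C2 is an atom that gains a bond, and the changed group sits directly on it. Two things are open. How high is the barrier in each member? And how do the two forming bonds stand at each transition state?

For the energies, here the level is ωB97M-V/def2-TZVP//B3LYP-D3(BJ)/def2-SVP in the gas phase, energies are told in electronic energy and a barrier is measured from the separated molecules, save where something else is named. In the calculation, going from the acetyl member to the 4-nitrophenyl member lowers the barrier in electronic energy above the separated molecules at ωB97M-V/def2-TZVP//B3LYP-D3(BJ)/def2-SVP in the gas phase by 3.7 kcal/mol, from 5.7 kcal/mol to 2.0 kcal/mol.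

Now the transition states, one member beside the other. The group stands on C2, and C2-C7 is the new bond at that carbon. How long is it in each member? C2-C7 at the transition state of the 4-nitrophenyl member, 2.56 Å, is longer than that bond at the transition state of the acetyl member, 2.51 Å. The other new bond, C6-C3, closes at the methylene end. How do the two distances stand within each member? C2-C7 at the transition state of the acetyl member, 2.51 Å, is longer than C6-C3, 2.42 Å, and C6-C3 at the transition state of the 4-nitrophenyl member, 2.43 Å, is shorter than C2-C7, 2.56 Å.

How far has each bond come? For this question, bond orders are Wiberg bond orders in the IAO basis, at B3LYP-D3(BJ)/def2-SVP. Across the pair, the two members are about the same in the C6-C3 distance, the share of its change in bond order that C2-C7 has made and the share of its change in bond order that C6-C3 has made, all at the transition state. Within each member, C6-C3 and C2-C7 are about equally far along at the transition state of the acetyl member, and at the transition state of the 4-nitrophenyl member, C6-C3 and C2-C7 are about equally far along. As for the place on the path, the transition state is early in both members.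

Where does the step end? At the products, the reaction energy in electronic energy between the separate, relaxed molecules of the two sides at ωB97M-V/def2-TZVP//B3LYP-D3(BJ)/def2-SVP in the gas phase for the acetyl member, -76.2 kcal/mol, is higher than that for the 4-nitrophenyl member, -91.1 kcal/mol.

One further pair of barriers comes from the method of the geometries: the barrier in electronic energy above the separated molecules at B3LYP-D3(BJ)/def2-SVP in the gas phase for the 4-nitrophenyl member, -0.2 kcal/mol, is lower than that for the acetyl member, 2.0 kcal/mol.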